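Which groups sit on or next to the reacting atoms? As drawn, the step is `O=[C:3]1[CH2:9][CH2:2][N:4]1c1ccc(F)cc1>>O=[C:3]=[N:4]c1ccc(F)cc1.[CH2:9]=[CH2:2]`.

As drawn, from left to right, this step is a [2+2] cycloreversion of a beta-lactam to an alkene and an isocyanate.

What does the left side hold? It holds one molecule, `O=[C:3]1[CH2:9][CH2:2][N:4]1c1ccc(F)cc1`. Its ring has four members, one nitrogen and three carbons. N4 bears a para-fluorophenyl group and is bonded to C3 and C2. C3 is a carbonyl carbon, with its doubly bonded oxygen, and it is bonded to C9. C9 and C2 are methylene carbons, each with two hydrogens and no other group, and they are bonded to each other.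

What does the right side hold? It holds two separate molecules. One is the isocyanate `O=[C:3]=[N:4]c1ccc(F)cc1`, in which C3 is doubly bonded to its oxygen and to N4, and N4 bears the para-fluorophenyl group. The other is the alkene `[CH2:9]=[CH2:2]`, which is ethene, made up of C9 and C2 with their hydrogens.

Which bonds are gone, and which are new? C9-C3 breaks, and C2-N4 breaks. C9-C2 rises to a double bond, and N4-C3 rises to a double bond. Atoms unbonded in the reactant stay unbonded on the product side.

All energies are electronic energies in the gas phase; both levels are run on one set of geometries, from B3LYP-D3(BJ)/def2-SVP; a reaction energy is the difference between the separate, relaxed molecules of the two sides.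

This step's reaction energy reads 20.8 kcal/mol at B3LYP-D3(BJ)/def2-SVP and 14.3 kcal/mol at B3LYP-D3(BJ)/def2-TZVP, a shift of -6.5 kcal/mol.

For this class (46 counted steps), the median shift is -6.6 kcal/mol and eight of ten fall between -7.4 kcal/mol and -6.4 kcal/mol; among those counted, this step lies inside that span.

For a further step of this class, take 6.6 kcal/mol off the value at B3LYP-D3(BJ)/def2-SVP, and the result estimates its reaction energy at B3LYP-D3(BJ)/def2-TZVP; the margin is 0.8 kcal/mol, as far as that span reaches from the median; what the margin covers is the shift's spread among the counted steps, not the error of either level.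

Applied to this step, the rule turns 20.8 kcal/mol into 14.2 kcal/mol (less 6.6 kcal/mol); at B3LYP-D3(BJ)/def2-TZVP the calculation gives 14.3 kcal/mol, 0.1 kcal/mol away, inside the margin.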